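`C[C:5](=[O:4])[C:1](C1OCCO1)=[C:3]=[O:8].C[C:7]#[CH:10]>>C[c:5]1[o:4][c:7](C)[cH:10][c:3](=[O:8])[c:1]1C1OCCO1`

`C[C:5](=[O:4])[C:1](C1OCCO1)=[C:3]=[O:8].CO[C:7]#[CH:10]>>CO[c:7]1[o:4][c:5](C)[c:1](C2OCCO2)[c:3](=[O:8])[cH:10]1`

The two reactions drawn here belong to one class: read from left to right, each is a [4+2] cycloaddition of an alpha-oxoketene with an alkyne to a 4H-pyran-4-one.

The single change between the two structures is the group on C7: the methyl member has a methyl group there, and the methoxy member has a methoxy group, joined to C7 through its oxygen. Both members start from the same ketene partner. It has a methyl ketone, with C5 double-bonded to O4, and C5 is joined to C1. C1 carries a dioxolane ring and is double-bonded to C3, which is double-bonded to O8. The other partner in each member is a terminal alkyne, with C7 triple-bonded to C10 and a hydrogen on C10.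

Two bonds form in both members: O4-C7 joins the ketone oxygen to the substituted alkyne carbon, and C3-C10 joins the central ketene carbon to the terminal alkyne carbon. No bond breaks outright. O4-C5 drops to a single bond, C1-C3 drops to a single bond, C7-C10 drops to a double bond, and C5-C1 rises to a double bond. The changed group sits directly on a reacting atom: C7 gains the new bond to O4.

Each product is a six-membered ring with one ring oxygen and a ketone carbon across from it. Going round from O4, C5 keeps its methyl group, C1 its dioxolane ring, C3 its oxygen O8, C10 its hydrogen, and C7 the group that distinguishes the members.

The zero of both barriers is the separated molecules; which barrier is the lower is said only for gaps over 1.0 kcal/mol; each structure is the one optimised in the gas phase, with the solvent model added by a single-point calculation; electronic energy and the level B3LYP-D3(BJ)/def2-SVP apply to every barrier here. The methyl member comes to a barrier of 13.9 kcal/mol in the gas phase, the methoxy member to one of 5.0 kcal/mol; the methoxy member's is the lower by 8.9 kcal/mol. In a conductor-like polarizable continuum model of toluene one finds a barrier of 15.3 kcal/mol for the methyl member and of 6.6 kcal/mol for the methoxy member: the two lie 8.7 kcal/mol apart, and the methoxy member has the lower barrier. The barriers move by +1.4 kcal/mol for the methyl member and by +1.6 kcal/mol for the methoxy member between the gas phase and the conductor-like model of toluene: the gap (the methoxy member's barrier less the methyl member's) goes from -8.9 kcal/mol to -8.7 kcal/mol and so moves by 0.2 kcal/mol. Taking the counted pairs of the class together, 301 pairs of 218 reactions, a barrier's move has a median size of 1.4 kcal/mol, a gap's move one of 0.2 kcal/mol, and eight of ten gaps move by no more than 0.4 kcal/mol; the order that is called in the gas phase, in 196 pairs, stands in the conductor-like model of toluene in 181, is turned round in none and is too close to call in 15; this pair is one of those counted. Turning to a further pair of the class, the gap in the gas phase carries over to the conductor-like model of toluene as it is, within 0.4 kcal/mol in eight cases of ten; a single barrier is another matter: its median move, 1.4 kcal/mol, is at least twice the gap's, 0.2 kcal/mol; these numbers leave aside how near the continuum model comes to the truth. The gap of this pair moves by 0.2 kcal/mol, which lies within the 0.4 kcal/mol that covers eight cases of ten; and the order stands: the lower barrier is the methoxy member's in the gas phase and in the conductor-like model of toluene.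

How often such an estimate holds was counted on some computed cases of the class; for further cases it may hold less often.

B3LYP-D3(BJ)/def2-SVP puts the gas-phase barriers too low: on the same geometries ωB97M-V/def2-TZVP gives 21.3 kcal/mol for the methyl member and 12.1 kcal/mol for the methoxy member.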